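What could the forecaster see, and what could it not? It could see two drawn molecules and the bonds that change, and it could see no number from any calculation.

As drawn, from left to right, this step is a [2+2] cycloaddition of two ketenes to a 4-alkylidene beta-lactone (the diketene type).

Partner A is `C[CH:4]=[C:1]=O`, which bears C1 and C4, and partner B is `[O:3]=[C:5]=CF`, which bears O3 and C5.

The drawings settle a few things. Partner A carries a methyl group on C4, and partner B carries a fluorine on the carbon next to C5. Two bonds form, C4-C5 and C1-O3, and in the drawn product they close a ring. C4-C1 drops to a single bond, and C5-O3 drops to a single bond.

Everything beyond that had to be reasoned. The forecaster reasoned that C4 would be the nucleophilic site of partner A. It reasoned that C5 would be strongly electrophilic because the fluorine would pull charge away from it, and that O3 could take up the developing negative charge. The forecaster concluded that C4-C5 should lead at the transition state, and that C1-O3 should lag with O3 only starting to swing toward C1. It expected a contact at C4-C5 clearly shorter than the one at C1-O3. The forecaster thought the methyl group and the fluorine would both ease the climb. It reasoned that forcing two cumulenes into a four-membered ring would still cost free energy, with a large loss of entropy and an orthogonal approach. The forecaster judged the transition state central overall because one bond would be far along and the other barely begun.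

What has to be established before anything can be compared? A saddle point has to exist. The calculation locates one with a single imaginary frequency of 239i cm-1, and the path runs in one stage.

How long are the two new contacts there? The optimised structure has C4-C5 at 1.64 Å at the transition state. The forecast of 2.05 Å for C4-C5 came out 0.41 Å too long.

For the carbon-oxygen contact, the same structure shows C1-O3 at 2.48 Å. The forecast of 2.45 Å for C1-O3 came out 0.03 Å too short, which counts as a hit.

Where do these two bonds finish? The path closes with C4-C5 at 1.51 Å at the product end of the path and C1-O3 at 1.39 Å.

Distances leave open what the electrons are doing, so the bonding has to be asked about directly. By bond order is meant the Wiberg bond order in the IAO basis, by charge the IAO charge, at B3LYP-D3(BJ)/def2-SVP. The saddle point carries a C4-C5 bond order of 0.72 at the transition state and a C1-O3 bond order of 0.14. In the two old bonds it shows a C4-C1 bond order of 1.17 and a C5-O3 bond order of 1.46.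

How far along are the new bonds, then? C4-C5 has covered 73% of the way to its product bond order, and C1-O3 has covered 13% of the way to its product bond order. The two forming bonds have made 43% of their change in bond order on average, with a synchronicity of 0.31 at the transition state. The blind forecast that the transition state would be central holds: this is a central transition state.

Which way does charge run between the molecules? Partner A has given up 0.47 e of charge at the transition state, and partner B has taken up 0.47 e of charge at the transition state. The frontier orbitals belong beside that: the gap from the HOMO of partner A to the LUMO of partner B at B3LYP-D3(BJ)/def2-SVP, 4.0 eV, is smaller than the gap from the HOMO of partner B to the LUMO of partner A at B3LYP-D3(BJ)/def2-SVP, 5.6 eV.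

Now the energies. Barriers are counted from the complex of the two partners; unless something else is named they are given in free energy (low modes after Grimme, 1 M), in the gas phase, at ωB97M-V/def2-TZVP//B3LYP-D3(BJ)/def2-SVP.

What does it cost to bend the two molecules into shape? The electronic distortion energy of partner A at B3LYP-D3(BJ)/def2-SVP in the gas phase, 13.3 kcal/mol, is smaller than that of partner B, 27.5 kcal/mol. Against that stands an electronic interaction energy of -32.9 kcal/mol between the two distorted partners at the transition state at B3LYP-D3(BJ)/def2-SVP in the gas phase.

What separates the ends of the path? The calculation sets a -31.8 kcal/mol reaction energy in free energy (low modes after Grimme, 1 M) between the minima at the two ends of the path at ωB97M-V/def2-TZVP//B3LYP-D3(BJ)/def2-SVP in the gas phase between them.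

And how high is the climb, and does the answer hang on the functional? With the saddle point and the minima on both sides kept as optimised at B3LYP-D3(BJ)/def2-SVP, the barrier in free energy (low modes after Grimme, 1 M) above the complex of the two partners in the gas phase comes to 15.8 kcal/mol at B3LYP-D3(BJ)/def2-SVP, 15.4 kcal/mol at B3LYP-D3(BJ)/def2-TZVP, 15.6 kcal/mol at M06-2X/6-311+G(d,p), 10.9 kcal/mol at PBE0-D3(BJ)/def2-TZVP and 15.4 kcal/mol at ωB97M-V/def2-TZVP. The blind forecast of 28.0 kcal/mol for the barrier in free energy (low modes after Grimme, 1 M) above the complex of the two partners at ωB97M-V/def2-TZVP//B3LYP-D3(BJ)/def2-SVP in the gas phase came out 12.6 kcal/mol too high.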